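`CC(C)[C:2]#[N+:7][O-:3].Br[C:8]#[CH:1]>>CC(C)[c:2]1[n:7][o:3][c:8](Br)[cH:1]1`

`CC(C)[C:2]#[N+:7][O-:3].CO[C:8]#[CH:1]>>CO[c:8]1[o:3][n:7][c:2](C(C)C)[cH:1]1`

The two reactions drawn here belong to one class: read from left to right, each is a 1,3-dipolar cycloaddition of a nitrile oxide to an alkyne.

The single change between the two structures is the group on C8: a bromine atom in the bromo member, and a methoxy group, bound through its oxygen, in the methoxy member. Both members start from the same nitrile oxide, `CC(C)[C:2]#[N+:7][O-:3]`, a chain of three atoms, C2, N7 and O3, with an isopropyl group on C2, a formal positive charge on N7 and a formal negative charge on O3. The partner is a terminal alkyne, `[CH:1]#[C:8]Br` in the bromo member and `[CH:1]#[C:8]OC` in the methoxy member: C1 carries hydrogen, C8 carries the varied group, and a triple bond joins the two. In both members two bonds form, C2-C1 and O3-C8, and no bond breaks. The triple bond C2-N7 of the nitrile oxide and the triple bond C1-C8 of the alkyne both end up as bonds within the new ring. The varied group sits directly on a reacting atom: C8 gains the new bond to O3 and keeps the group. The products are isoxazoles, five-membered rings of O3, N7, C2, C1 and C8: `CC(C)[c:2]1[cH:1][c:8](Br)[o:3][n:7]1` from the bromo member and `CO[c:8]1[cH:1][c:2](C(C)C)[n:7][o:3]1` from the methoxy member. In each ring, O3 is bonded to N7 and C8, and C1 lies between C2 and C8.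

A gap is called only where it is larger than 1.0 kcal/mol; electronic energy and the gas phase apply to every barrier here; both members' barriers are counted from the separated molecules; the energies at both levels rest on the geometries optimised at B3LYP-D3(BJ)/def2-SVP.

The barriers at M06-2X/def2-TZVP are 17.9 kcal/mol for the bromo member and 15.5 kcal/mol for the methoxy member: the two lie 2.4 kcal/mol apart, and the methoxy member has the lower barrier.

At ωB97M-V/def2-TZVP one finds a barrier of 15.1 kcal/mol for the bromo member and of 13.2 kcal/mol for the methoxy member; the methoxy member's is the lower by 1.9 kcal/mol.

Going from M06-2X/def2-TZVP to ωB97M-V/def2-TZVP, the barrier of the bromo member moves by -2.8 kcal/mol, that of the methoxy member by -2.3 kcal/mol; the gap between the two, counted as the methoxy member's barrier less the bromo member's, changes from -2.4 kcal/mol to -1.9 kcal/mol, by 0.5 kcal/mol.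

Taking the counted pairs of the class together, 343 pairs of 235 reactions, a barrier's move has a median size of 3.1 kcal/mol, a gap's move one of 0.2 kcal/mol, and eight of ten gaps move by no more than 0.5 kcal/mol; of the 170 pairs with a called gap at M06-2X/def2-TZVP the order is the same at ωB97M-V/def2-TZVP for 153, the other way round for none and too close to call for 17; this pair is among those counted.

If a further pair of this class is in question, the estimate of the gap at ωB97M-V/def2-TZVP is the gap at M06-2X/def2-TZVP, to within 0.5 kcal/mol in eight cases of ten; a barrier by itself moves by 3.1 kcal/mol in the median, at least twice as far as a gap (0.2 kcal/mol); these numbers leave aside how near either level comes to the truth.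

The gap of this pair moves by 0.5 kcal/mol, which lies within the 0.5 kcal/mol that covers eight cases of ten; the methoxy member has the lower barrier at M06-2X/def2-TZVP and at ωB97M-V/def2-TZVP alike: the order holds.

How often such an estimate holds was counted on some computed cases of the class; for further cases it may hold less often.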